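Notes on the furan and aldehyde fork. Structures first. In `CO[c:4]1[cH:9][cH:5]o[cH:2]1` the methoxy group sits on C4. C4 is bonded to C2, one end of the reacting stretch, and C2 is also bonded to the ring oxygen. The other end, C5, is bonded to the ring oxygen as well, and its carbon neighbour is C9, which carries hydrogen. C2 has the methoxy-bearing carbon beside it; C5 has not. The partner, `C[CH:6]=[O:8]`, has a methyl group on the carbonyl carbon C6, and O8 is the other reacting atom.

There are two ways to close the ring. In the meta pair, C2-C6 and C5-O8 form: `CO[c:4]1[cH:9][cH:5]o[cH:2]1.C[CH:6]=[O:8]>>CO[C:4]1=[CH:9][C@@H:5]2O[C@H:2]1[C@@H:6](C)[O:8]2`. In the para pair, C5-C6 and C2-O8 form: `CO[c:4]1[cH:9][cH:5]o[cH:2]1.C[CH:6]=[O:8]>>CO[C:4]1=[CH:9][C@H:5]2O[C@@H:2]1[O:8][C@@H:6]2C`. Each way goes by two names, endo and exo, which makes four paths. The endo products are `CO[C:4]1=[CH:9][C@@H:5]2[O:8][C@H:6](C)[C@H:2]1O2` for meta and `CO[C:4]1=[CH:9][C@H:5]2O[C@@H:2]1[O:8][C@H:6]2C` for para. In every drawn product C4 and C9 are doubly bonded.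

The forecaster reasoned that the carbon-carbon bond would form first and that the carbonyl oxygen would turn negative. The forecaster pictured the three ring carbons left unbonded as sharing positive charge. On the meta paths C4 would end that charged stretch, and the methoxy oxygen should then stabilize it directly. On the para paths C4 would sit in the middle, where the group should contribute almost nothing. The forecaster also thought that C2 would be the most nucleophilic end and would seek the carbonyl carbon. The forecaster expected that both meta paths would lie clearly below both para paths. The forecaster argued that the methyl group would offer the ring no useful contact in the endo approach, and that the ring with its methoxy group would stand in the way there. The forecaster expected that exo would be slightly easier in each pair, by a margin small beside the regiochemical gap.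

Barriers are counted from the separated molecules; unless something else is named they are given in electronic energy, in the gas phase, at ωB97M-V/def2-TZVP//B3LYP-D3(BJ)/def2-SVP. The blind forecast that the barriers would rise in the order the exo meta path, the endo meta path, the exo para path and the endo para path holds as far as the calculation tells them apart: in rising order of the barrier in electronic energy above the separated molecules at ωB97M-V/def2-TZVP//B3LYP-D3(BJ)/def2-SVP in the gas phase: the endo meta path, 20.8 kcal/mol, and the exo meta path, 20.9 kcal/mol, about the same; the endo para path, 26.1 kcal/mol, and the exo para path, 26.3 kcal/mol, about the same.

Within the meta pair, the barrier in electronic energy above the separated molecules at ωB97M-V/def2-TZVP//B3LYP-D3(BJ)/def2-SVP in the gas phase of the exo meta path and that of the endo meta path lie 0.1 kcal/mol apart, which counts as about the same. The endo meta path and the exo meta path lie too close to name a winner. Between the two endo paths, the barrier in electronic energy above the separated molecules at ωB97M-V/def2-TZVP//B3LYP-D3(BJ)/def2-SVP in the gas phase of the endo meta path lies 5.3 kcal/mol below that of the endo para path. Across the fork, the barrier in electronic energy above the separated molecules at ωB97M-V/def2-TZVP//B3LYP-D3(BJ)/def2-SVP in the gas phase of the exo para path lies 5.5 kcal/mol above that of the endo meta path. The series spans a range of 5.5 kcal/mol between the lowest and the highest value of the barrier in electronic energy above the separated molecules at ωB97M-V/def2-TZVP//B3LYP-D3(BJ)/def2-SVP in the gas phase in the series.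

Now the saddle points. By bond order is meant the Wiberg bond order in the IAO basis, by charge the IAO charge, at B3LYP-D3(BJ)/def2-SVP. The transition state is central in all four paths. Start with the exo meta path: the two forming bonds have made 51% of their change in bond order on average at the transition state of the exo meta path, with a synchronicity of 0.72 at the transition state of the exo meta path. At the transition state of the exo meta path, C2-C6 is further along than C5-O8. Then the endo meta path: the two forming bonds have made 50% of their change in bond order on average at the transition state of the endo meta path, with a synchronicity of 0.74 at the transition state of the endo meta path. At the transition state of the endo meta path, C5-O8 is less advanced than C2-C6. For the exo para path, the two forming bonds have made 51% of their change in bond order on average at the transition state of the exo para path, with a synchronicity of 0.77 at the transition state of the exo para path. For the endo para path, the two forming bonds have made 51% of their change in bond order on average at the transition state of the endo para path, with a synchronicity of 0.78 at the transition state of the endo para path. At the transition state of the endo para path, C2-O8 is less advanced than C5-C6.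

Charges next, furan ends to begin with. The calculation has a charge of 0.18 e on C5 at the transition state of the exo meta path and a charge of 0.01 e on C2. Beside these stand a charge of 0.12 e on C2 at the transition state of the exo para path and a charge of 0.04 e on C5. Then come a charge of 0.18 e on C5 at the transition state of the endo meta path and a charge of 0.01 e on C2. Alongside stand a charge of 0.13 e on C2 at the transition state of the endo para path and a charge of 0.03 e on C5. On the aldehyde atoms there is a charge of 0.15 e on C6 at the transition state of the exo meta path and a charge of -0.52 e on O8. The para counterpart has a charge of 0.13 e on C6 at the transition state of the exo para path and a charge of -0.50 e on O8.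

Now the products. In rising order of the reaction energy in electronic energy between the separate, relaxed molecules of the two sides at ωB97M-V/def2-TZVP//B3LYP-D3(BJ)/def2-SVP in the gas phase: the exo meta path, -4.1 kcal/mol, and the endo meta path, -3.8 kcal/mol, and the exo para path, -3.6 kcal/mol, and the endo para path, -3.2 kcal/mol, about the same.

A second set of barriers belongs to the same four saddle points. There is a barrier on the exo meta path of 19.4 kcal/mol in electronic energy above the separated molecules at B3LYP-D3(BJ)/def2-SVP in the gas phase. Then comes a barrier on the endo meta path of 19.2 kcal/mol in electronic energy above the separated molecules at B3LYP-D3(BJ)/def2-SVP in the gas phase. Next stands a barrier on the exo para path of 24.2 kcal/mol in electronic energy above the separated molecules at B3LYP-D3(BJ)/def2-SVP in the gas phase. Beside it stands a barrier on the endo para path of 24.2 kcal/mol in electronic energy above the separated molecules at B3LYP-D3(BJ)/def2-SVP in the gas phase.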